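`O=[C:1]1[N:6](CBr)[C:5](=O)[N:8]1CBr`

The reactant is a four-membered ring of alternating carbon and nitrogen atoms. C1 and C5 each carry a carbonyl oxygen, N6 and N8 each carry a bromomethyl group, and each of these nitrogens stands between C1 and C5. The reaction as drawn is `O=[C:1]1[N:6](CBr)[C:5](=O)[N:8]1CBr>>O=[C:1]=[N:6]CBr.O=[C:5]=[N:8]CBr`. N6-C5 breaks, C1-N8 breaks, N6-C1 rises to a double bond and N8-C5 rises to a double bond. The two products share one plain structure, `O=C=NCBr`. As drawn, from left to right, this step is an uncatalysed gas-phase cycloreversion of an isocyanate dimer (a 1,3-diazetidine-2,4-dione).

The forecaster reasoned that the squeezed four-membered ring should help dissociation. It reasoned that trading two sigma bonds for two pi bonds should be a losing trade in bond energy. The amide-type delocalisation in the ring would stand against opening as well. The cumulene groups of the products were expected to recover part of the loss. The forecaster concluded that dissociation should cost energy overall. The bromomethyl groups were expected to trim that cost slightly by weakening the amide delocalisation. The barrier was expected to stand above the reaction energy, at the height expected for thermal dissociation of such dimers on heating.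

The level is ωB97M-V/def2-TZVP//B3LYP-D3(BJ)/def2-SVP in the gas phase and the energies are given in electronic energy, unless something else is named; a barrier is counted from the reactant at its lowest located minimum. The climb to the saddle point comes out as a barrier in electronic energy above the reactant at its lowest located minimum at ωB97M-V/def2-TZVP//B3LYP-D3(BJ)/def2-SVP in the gas phase that comes to 38.7 kcal/mol. On the height of this climb, the blind forecast of 37.0 kcal/mol for the barrier in electronic energy above the reactant at its lowest located minimum at ωB97M-V/def2-TZVP//B3LYP-D3(BJ)/def2-SVP in the gas phase was 1.7 kcal/mol too low, which counts as a hit.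

A second starting point is the end of the path itself, where the calculation has a barrier in electronic energy above the minimum at the reactant end of the path at ωB97M-V/def2-TZVP//B3LYP-D3(BJ)/def2-SVP in the gas phase that comes to 38.7 kcal/mol.

The same geometries can carry other levels of theory. With the saddle point and the minima on both sides kept as optimised at B3LYP-D3(BJ)/def2-SVP, the barrier in electronic energy above the reactant at its lowest located minimum in the gas phase comes to 39.0 kcal/mol at B3LYP-D3(BJ)/def2-SVP, 36.8 kcal/mol at B3LYP-D3(BJ)/6-31G(d), 38.0 kcal/mol at M06-2X/def2-TZVP and 38.7 kcal/mol at ωB97M-V/def2-TZVP. Set beside the level of the geometries, in electronic energy in the gas phase, the change from B3LYP-D3(BJ)/def2-SVP to B3LYP-D3(BJ)/6-31G(d)//B3LYP-D3(BJ)/def2-SVP lowers the barrier, counted from the reactant at its lowest located minimum, by 2.2 kcal/mol.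

The step leads on to the two isocyanate molecules. The path closes with a reaction energy of 13.6 kcal/mol in electronic energy between the minima at the two ends of the path at ωB97M-V/def2-TZVP//B3LYP-D3(BJ)/def2-SVP in the gas phase. The same two ends show a reaction energy of 12.0 kcal/mol in electronic energy between the minima at the two ends of the path at B3LYP-D3(BJ)/def2-SVP in the gas phase. The two sides carry a reaction energy of 18.8 kcal/mol in electronic energy between the separate, relaxed molecules of the two sides at ωB97M-V/def2-TZVP//B3LYP-D3(BJ)/def2-SVP in the gas phase. The blind forecast of 12.0 kcal/mol for the reaction energy in electronic energy between the separate, relaxed molecules of the two sides at ωB97M-V/def2-TZVP//B3LYP-D3(BJ)/def2-SVP in the gas phase was 6.8 kcal/mol too low.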